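`N#CC[N:9]=[N+:5]=[N-:1].C[C:2](CO)=[CH2:3]`

Notes to self, read straight off the drawing. On the azide, azidoacetonitrile, N9 carries a cyanomethyl group, N5 is the middle nitrogen with a formal positive charge, and N1 is the terminal nitrogen with a formal negative charge. On the alkene, methallyl alcohol, C2 carries a methyl group and a hydroxymethyl group, and C3 is the unsubstituted methylene end. The whole step as drawn: `N#CC[N:9]=[N+:5]=[N-:1].C[C:2](CO)=[CH2:3]>>C[C@@:2]1(CO)[N:1]=[N:5][N:9](CC#N)[CH2:3]1`. As drawn, from left to right, this step is a 1,3-dipolar cycloaddition of an azide to an alkene. The right side is one molecule, `C[C@:2]1(CO)[CH2:3][N:9](CC#N)[N:5]=[N:1]1`, with a five-membered ring made of N1, N5, N9, C3 and C2. Two bonds are new there: N9-C3 forms, joining the substituted azide nitrogen to the methylene end, and N1-C2 forms, joining the terminal nitrogen to the carbon with the two groups. No atom leaves and no bond is lost outright. N9-N5 drops to a single bond, and C3-C2 drops to a single bond. Both formal charges are gone in the product. C2 now has four different neighbours, its methyl and hydroxymethyl groups, N1 and C3, and it is drawn with one definite configuration. N9 has three neighbours: N5, C3 and the cyanomethyl carbon. The geometries come from B3LYP-D3(BJ)/def2-SVP and stay the same at both levels; the comparison is of electronic energies in the gas phase; each reaction energy is taken between the separate, relaxed molecules of the two sides. This step's reaction energy is -33.4 kcal/mol at M06-2X/def2-TZVP and -36.6 kcal/mol at ωB97M-V/def2-TZVP, a shift of -3.2 kcal/mol. Over 636 counted steps of this class, the median shift is -3.4 kcal/mol, with eight of ten between -4.0 kcal/mol and -2.8 kcal/mol; this step, one of those counted, lies inside that span. For a further step of this class, its reaction energy at M06-2X/def2-TZVP less 3.4 kcal/mol stands for the one at ωB97M-V/def2-TZVP, allowing 0.6 kcal/mol, that span's farthest reach from its median; such a margin covers the move from one level to the other and says nothing of the error left at the second. Applied to this step, the rule turns -33.4 kcal/mol into -36.8 kcal/mol (less 3.4 kcal/mol); the value computed at ωB97M-V/def2-TZVP is -36.6 kcal/mol; the difference, 0.2 kcal/mol, is inside the margin.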